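Exam question: for the step `c1ccc([C:7]#[N+:6][CH2-:2])cc1.N#CC[CH:1]=[CH2:5]>>N#CC[C@@H:1]1[C:7](c2ccccc2)=[N:6][CH2:2][CH2:5]1`, follow the path from the reactant end to the product end, and state where the transition state lies and how high the barrier stands.

Two bonds have to be made, C7-C1 and C2-C5. No bond breaks as drawn. C1-C5 drops to a single bond. As drawn, from left to right, this step is a 1,3-dipolar cycloaddition of a nitrile ylide to an alkene.

In the ylide, C7 carries the phenyl ring and is triply bonded to N6, which bears the formal positive charge. N6 is joined to C2, the methylene end, which bears the formal negative charge. In the alkene, C1 and C5 are the two carbons of the double bond: C5 is the terminal carbon, and C1 carries the methylene group that leads on to the cyano group. C7 joins C1 and C2 joins C5, so a ring closes. The product holds a five-membered ring. In it, C7 carries the phenyl ring and is doubly bonded to N6; N6 is singly bonded to C2, C2 to C5, C5 to C1, and C1, which keeps its side chain with the cyano group, to C7. The product carries no formal charges.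

Throughout, unless something else is named, barriers are counted from the complex of the two partners and given in electronic energy, in the gas phase, at B3LYP-D3(BJ)/def2-SVP. Likewise, the bond orders are of Wiberg's kind, in the IAO basis and the charges are IAO charges.

On the climb, the atoms to look at are C7 and C1 on one side and C2 and C5 on the other. 25% into the stretch of the path in which the bonds change, the electronic energy at B3LYP-D3(BJ)/def2-SVP in the gas phase stands at 6.1 kcal/mol above the complex of the two partners; C7-C1 is 2.57 Å long (bond order 0.12), C2-C5 is 2.71 Å long (0.12).

Where does the transition state lie? The transition state lies at 41% of the stretch of the path in which the bonds change.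

How high is the barrier? The calculation gives a 7.5 kcal/mol barrier at B3LYP-D3(BJ)/def2-SVP in the gas phase, in electronic energy, above the complex of the two partners. Beside it stands a 9.3 kcal/mol barrier at ωB97M-V/def2-TZVP//B3LYP-D3(BJ)/def2-SVP in the gas phase, in electronic energy, above the complex of the two partners.

How far have the two forming bonds come at that point? At the transition state the two forming bonds stand, on average, at 24% of their change in bond order; under 40% counts as early and over 60% as late, so it is early; the per cent of the stretch measures something else, the place on the way. The path has a single stage.

On the far side of the barrier, the atoms to look at are again C7, C1, C2 and C5. 97% into the stretch of the path in which the bonds change, the electronic energy at B3LYP-D3(BJ)/def2-SVP in the gas phase stands at 47.4 kcal/mol below the complex of the two partners; C7-C1 is 1.77 Å long (bond order 0.88), C2-C5 is 1.62 Å long (0.96). The point at 97% of that stretch is not the path's end: its energy stands 17.9 kcal/mol above the minimum at the product end of the path. The step has a reaction energy of -65.3 kcal/mol at B3LYP-D3(BJ)/def2-SVP in the gas phase, in electronic energy, between the minima at the two ends of the path.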